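How high is the barrier of this ring closure, and which bonds does it touch?

Let us begin with what stands on the reacting atoms in the reaction as drawn, `CC(C)/[CH:9]=[S+:1]/[O-:3].Brc1ccc([CH:2]=[CH2:6])cc1>>CC(C)[C@@H:9]1[S:1][O:3][C@@H:2](c2ccc(Br)cc2)[CH2:6]1`. On the left, C9 carries an isopropyl group and one hydrogen and is double-bonded to S1, and S1 is single-bonded to O3, with a formal positive charge on S1 and a formal negative charge on O3. That makes a chain of three atoms whose two ends are C9 and O3. The second reactant is a styrene: C2 carries a phenyl ring with bromine in the para position, and C6 is a methylene end, double-bonded to C2. That makes a unit of two atoms.

Now read the right-hand side. C9 is joined to C6 and O3 is joined to C2, so the two units are linked at both ends and a ring closes. Walk round it: C9, S1, O3, C2, C6, and back to C9. That is five atoms, with sulfur and oxygen as neighbours and the methylene C6 standing between the two carbons that bear substituents. The isopropyl group stays on C9, next to S1, and the bromophenyl group stays on C2, next to O3.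

Note the direction of the addition: the methylene end goes to the carbon of the chain, and the substituted carbon goes to the oxygen. The formal charges are gone in the product, where S1 has two single bonds, one to C9 and one to O3. Two bonds form, and as drawn no bond breaks and no hydrogen moves. At the saddle point the reacting atoms form a ring of five atoms, and the shape is exo. What remains is the energy of that saddle point.

No structure was relaxed in a solvent: each number there rests on single points at the gas-phase geometries and is set against the gas phase; energies are electronic, at B3LYP-D3(BJ)/def2-SVP, the barrier counted from the complex of the two partners; 0.5 kcal/mol or less counts as about the same. The calculation finds a barrier of 16.7 kcal/mol in the gas phase for this step. In the conductor-like model acetonitrile lowers the barrier by 0.6 kcal/mol and toluene lowers it by 0.3 kcal/mol: the second counts as about the same as in the gas phase. In SMD acetonitrile lowers the barrier by 1.8 kcal/mol and toluene lowers it by 1.3 kcal/mol. For acetonitrile SMD leaves the barrier 1.2 kcal/mol below the conductor-like model's, the larger of the two gaps between the models. The charges are IAO charges. The labelled atoms are C9, S1 and O3 of the three-atom chain and C2 and C6 of the styrene double bond: C9-C6 forms, O3-C2 forms, C9-S1 drops to a single bond, C6-C2 drops to a single bond, and S1-O3 is drawn single on both sides. The labelled atoms bear 0.44 e less charge, whatever its sign, at the transition state than at the reactant end of the path. In every 100 steps computed alike whose labelled atoms bear over 0.10 e less charge, signs aside, at the transition state, acetonitrile in the conductor-like model lowers the barrier in 31, raises it in 34 and leaves it about the same in 35: this step belongs to the 31 with the lower barrier; in SMD acetonitrile lowers this step's barrier. B3LYP-D3(BJ)/def2-SVP puts this step's gas-phase barrier too low: on the same geometries ωB97M-V/def2-TZVP gives 24.7 kcal/mol.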